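Begin with what the forecaster had in front of it: the two structures, the bonds that change, the level and the medium. It had no number from the calculation. Here is the reaction as it was drawn: `CC1(N)N[CH2:9][CH:6]1[OH:2]>>CC(N)(N[CH3:9])[CH:6]=[O:2]`.

Look at the left side with me. The ring holds four atoms: C9, C6, the carbon that carries the methyl and amino groups, and the ring nitrogen. C6 carries the hydroxyl group, made up of O2 and H2. What must change? The C9-C6 bond breaks, the O2-H2 bond breaks, the C9-H2 bond forms, and C6-O2 rises to a double bond. On the right side, C9 is a methyl group on the nitrogen and C6 is an aldehyde carbon.

How high should the climb be? The forecaster reasoned that H2 would have to cross a tight four-atom arrangement with poor overlap. It reasoned that such a crossing would be intrinsically costly. It thought that opening the four-membered ring should pay back some energy. It also thought that the growing double bond between C6 and O2 would support the C6 end. The forecaster judged that these gains would offset part of the penalty.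

And the geometry? The forecaster expected a stretched C9-C6 bond and an elongated but unbroken O2-H2 bond, with H2 shared between O2 and C9. The forecaster concluded that the transition state would be central because carbon-carbon cleavage would be advanced while the hydrogen was still shared.

Now you turn to the calculation. One convention comes first: the level is ωB97M-V/def2-TZVP//B3LYP-D3(BJ)/def2-SVP in the gas phase and the energies are given in electronic energy, unless something else is named; a barrier is counted from the minimum at the reactant end of the path.

So how high is the climb? The calculation gives a barrier in electronic energy above the minimum at the reactant end of the path at ωB97M-V/def2-TZVP//B3LYP-D3(BJ)/def2-SVP in the gas phase that comes to 78.6 kcal/mol. The blind forecast of 55.0 kcal/mol for the barrier in electronic energy above the minimum at the reactant end of the path at ωB97M-V/def2-TZVP//B3LYP-D3(BJ)/def2-SVP in the gas phase was 23.6 kcal/mol too low. And the balance of the step? It comes out as a -6.3 kcal/mol reaction energy in electronic energy between the minima at the two ends of the path at ωB97M-V/def2-TZVP//B3LYP-D3(BJ)/def2-SVP in the gas phase. What is the shape of the path? The path runs in one stage.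

Take the bond that H2 leaves. The computed structures have O2-H2 measuring 0.97 Å at the reactant end of the path, then O2-H2 measuring 1.32 Å at the transition state. The forecast of 1.30 Å for O2-H2 was 0.02 Å too short, which counts as a hit.

Now take the ring bond that opens, with C9-C6 measuring 1.55 Å at the reactant end of the path, then C9-C6 measuring 1.92 Å at the transition state. The forecast of 2.10 Å for C9-C6 was 0.18 Å too long.

Where is H2 heading? The optimised structures have C9-H2 measuring 1.49 Å, then C9-H2 measuring 1.10 Å at the product end of the path.

For the electronic side of the story, you need one more convention: charges are IAO charges and bond orders are Wiberg bond orders in the IAO basis, at B3LYP-D3(BJ)/def2-SVP. The calculation has C9-H2 with a bond order of 0.22 at the transition state, O2-H2 with a bond order of 0.25 and C9-C6 with a bond order of 0.46. Beside them stands C6-O2 with a bond order of 1.16.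

What about the charges? At the receiving carbon you find -0.16 e on C9 at the reactant end of the path, then -0.30 e on C9 at the transition state. At the oxygen you find -0.51 e on O2 at the reactant end of the path, then -0.61 e on O2 at the transition state.

How far has each bond come? C9-H2 stands at 23% of its change in bond order. O2-H2 stands at 71% of its change in bond order. C9-C6 stands at 52% of its change in bond order. The three forming and breaking bonds have made 49% of their change in bond order on average. The calculation also reports a synchronicity of 0.74 at the transition state. As for the overall look of the saddle point, the blind forecast that the transition state would be central holds: this is a central transition state.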